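How high is the barrier of this step, and is there just one number for it?

Let us take it slowly and start with the drawing: `CC[C:4](=O)[O:9]/[CH:1]=[N:7]/c1ccncc1>>CC[C:4](=O)[N:7](c1ccncc1)[CH:1]=[O:9]`. On the left, C4 carries an ethyl group and a carbonyl oxygen, and it is also bonded to O9. O9 sits on C1, which bears one hydrogen and a double bond to N7. N7 carries the pyridine ring, attached at the carbon across from the ring nitrogen.

Now read across the arrow. N7-C4 forms and O9-C4 breaks. C1-O9 rises to a double bond, and C1-N7 drops to a single bond. The acyl group on O9 has moved to N7, so the nitrogen on the right holds three groups: the ring, the acyl group and a formyl group built on C1. As drawn, from left to right, this step is a Mumm rearrangement.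

That much the structures tell you. Your question opens several others. How high is the saddle point between these two structures? From which minimum is the climb counted? Does the number stay put when the method changes, and when a solvent surrounds the molecule? Where does the step end?

We need a convention before any energy: the level is ωB97M-V/def2-TZVP//B3LYP-D3(BJ)/def2-SVP in the gas phase, the energies are given in electronic energy and a barrier is counted from the reactant at its lowest located minimum, unless something else is named. On that convention the step carries a 20.4 kcal/mol barrier at ωB97M-V/def2-TZVP//B3LYP-D3(BJ)/def2-SVP in the gas phase, in electronic energy, above the reactant at its lowest located minimum.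

The minimum at the reactant end of the path is a starting point of its own. Counted from it, the same saddle point has a 20.0 kcal/mol barrier at ωB97M-V/def2-TZVP//B3LYP-D3(BJ)/def2-SVP in the gas phase, in electronic energy, above the minimum at the reactant end of the path.

Next comes the method. With the saddle point and the minima on both sides kept as optimised at B3LYP-D3(BJ)/def2-SVP, the barrier in electronic energy above the reactant at its lowest located minimum in the gas phase comes to 18.0 kcal/mol at B3LYP-D3(BJ)/def2-SVP, 17.4 kcal/mol at B3LYP-D3(BJ)/6-31G(d), 22.4 kcal/mol at M06-2X/6-311+G(d,p), 19.7 kcal/mol at ωB97X-D/6-311+G(d,p) and 20.4 kcal/mol at ωB97M-V/def2-TZVP.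

Each of these can be set against the geometry's own method. Going from B3LYP-D3(BJ)/def2-SVP to B3LYP-D3(BJ)/6-31G(d)//B3LYP-D3(BJ)/def2-SVP, in electronic energy in the gas phase, moves the barrier, counted from the reactant at its lowest located minimum, by 0.6 kcal/mol: the two values count as about the same. Then, going from B3LYP-D3(BJ)/def2-SVP to M06-2X/6-311+G(d,p)//B3LYP-D3(BJ)/def2-SVP, in electronic energy in the gas phase, raises the barrier, counted from the reactant at its lowest located minimum, by 4.4 kcal/mol. The third comparison is this: going from B3LYP-D3(BJ)/def2-SVP to ωB97X-D/6-311+G(d,p)//B3LYP-D3(BJ)/def2-SVP, in electronic energy in the gas phase, raises the barrier, counted from the reactant at its lowest located minimum, by 1.7 kcal/mol.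

Last comes the medium around the molecule. At B3LYP-D3(BJ)/def2-SVP, in electronic energy, a conductor-like polarizable continuum model of toluene in place of the gas phase moves the barrier, counted from the reactant at its lowest located minimum, by 0.1 kcal/mol: the two values count as about the same. In the same way, at B3LYP-D3(BJ)/def2-SVP, in electronic energy, the SMD (solvation model based on density) continuum model of toluene in place of the gas phase moves the barrier, counted from the reactant at its lowest located minimum, by 0.9 kcal/mol: the two values count as about the same. At B3LYP-D3(BJ)/def2-SVP, in electronic energy, a conductor-like polarizable continuum model of acetonitrile in place of the gas phase moves the barrier, counted from the reactant at its lowest located minimum, by 0.1 kcal/mol: the two values count as about the same. Finally, at B3LYP-D3(BJ)/def2-SVP, in electronic energy, the SMD (solvation model based on density) continuum model of acetonitrile in place of the gas phase moves the barrier, counted from the reactant at its lowest located minimum, by 0.8 kcal/mol: the two values count as about the same.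

That leaves the place where the step leads. The path ends on a -15.4 kcal/mol reaction energy at B3LYP-D3(BJ)/def2-SVP in the gas phase, in electronic energy, between the minima at the two ends of the path. The step has a -13.1 kcal/mol reaction energy at ωB97M-V/def2-TZVP//B3LYP-D3(BJ)/def2-SVP in the gas phase, in electronic energy, between the minima at the two ends of the path.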